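I have one pair of starting structures and two ways to join them. The azide is `C[Si](C)(C)N=[N+]=[N-]` and the alkyne is `C#Cc1cccc(F)c1`. One way is the substituted carbon at substituted nitrogen path: `C[Si](C)(C)[N:3]=[N+:2]=[N-:6].Fc1cccc([C:9]#[CH:5])c1>>C[Si](C)(C)[n:3]1[n:2][n:6][cH:5][c:9]1-c1cccc(F)c1`. The other way is the substituted carbon at terminal nitrogen path: `C[Si](C)(C)[N:3]=[N+:2]=[N-:6].Fc1cccc([C:9]#[CH:5])c1>>C[Si](C)(C)[n:3]1[n:2][n:6][c:9](-c2cccc(F)c2)[cH:5]1`.

I read the labels with care. N3 carries the trimethylsilyl group. N6 is the terminal nitrogen, and N2 stands between those two. C9 carries the fluorophenyl ring, and C5 carries the hydrogen. Both paths use the same three nitrogens and the same two carbons. Only the pairing differs.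

In the first pairing, N3-C9 forms and N6-C5 forms. In the second pairing, N3-C5 forms and N6-C9 forms. Either way two bonds form, and a ring of five atoms closes. The products are different molecules, `C[Si](C)(C)[n:3]1[n:2][n:6][cH:5][c:9]1-c1cccc(F)c1` and `C[Si](C)(C)[n:3]1[cH:5][c:9](-c2cccc(F)c2)[n:6][n:2]1`. In the first product, the trimethylsilyl group and the fluorophenyl ring stand on neighbouring ring atoms. In the second product, C5 stands between N3 and C9.

That is the fork, and I now have my questions. How far has each new bond come at its transition state? How high is each barrier? Which path has the lower one? What distinguishes the two transition states? I take them in that order.

I begin with the bonds. The bond orders are of Wiberg's kind, in the IAO basis and the charges are IAO charges, at B3LYP-D3(BJ)/def2-SVP. I take the substituted carbon at substituted nitrogen path. Its reacting atoms form a ring of five atoms at the transition state. The computed structure tells me that N3-C9 has covered 22% of the way to its product bond order at the transition state of the substituted carbon at substituted nitrogen path, and N6-C5 has covered 27% of the way to its product bond order.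

Now I turn to the other pairing. Its reacting atoms also form a ring of five atoms at the transition state. Here the computed structure tells me that N3-C5 has covered 25% of the way to its product bond order at the transition state of the substituted carbon at terminal nitrogen path, and N6-C9 has covered 22% of the way to its product bond order.

Next come the energies. Energies are given in electronic energy at ωB97M-V/def2-TZVP//B3LYP-D3(BJ)/def2-SVP in the gas phase and a barrier is counted from the separated molecules, unless something else is named. How high does each path go? In the calculation, going from the substituted carbon at terminal nitrogen path to the substituted carbon at substituted nitrogen path lowers the barrier in electronic energy above the separated molecules at ωB97M-V/def2-TZVP//B3LYP-D3(BJ)/def2-SVP in the gas phase by 1.9 kcal/mol, from 22.4 kcal/mol to 20.5 kcal/mol. That settles my third question: the substituted carbon at substituted nitrogen path is favoured over the substituted carbon at terminal nitrogen path, of the paths computed.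

What sets the two transition states apart? I go one question at a time. Where do they stand along their paths? In the calculation, the transition state is early in both paths. How do the two new bonds stand against each other in the second pairing? The computed answer is clear: at the transition state of the substituted carbon at terminal nitrogen path, N3-C5 and N6-C9 are about equally far along.

I look at the two nitrogen ends next. The two paths are about the same in the charge on N3 and the charge on N6, all at the transition state. I turn to the two carbons and keep each path apart. The first pairing has -0.20 e on C5 at the transition state of the substituted carbon at substituted nitrogen path and -0.02 e on C9. The second pairing has -0.18 e on C5 at the transition state of the substituted carbon at terminal nitrogen path and -0.06 e on C9.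

What about the two products? The reaction energy in electronic energy between the separate, relaxed molecules of the two sides at ωB97M-V/def2-TZVP//B3LYP-D3(BJ)/def2-SVP in the gas phase on the substituted carbon at terminal nitrogen path, -68.7 kcal/mol, is lower than that on the substituted carbon at substituted nitrogen path, -66.2 kcal/mol.

Last, I look at the barriers once more, this time from the geometry calculations. The barrier in electronic energy above the separated molecules at B3LYP-D3(BJ)/def2-SVP in the gas phase on the substituted carbon at terminal nitrogen path, 17.1 kcal/mol, is higher than that on the substituted carbon at substituted nitrogen path, 14.2 kcal/mol.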